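Which bonds have to be made and broken in `COC[C:6]([C:8](C)=[CH2:2])=[N+:3]=[N-:5]>>COC[C:6]1=[C:8](C)[CH2:2][N:5]=[N:3]1`? C2-N5 forms, between the methylene end and the terminal nitrogen, and it is the one new bond as drawn. C2-C8 and C6-N3 each drop to a single bond and C8-C6 rises to a double bond. No bond breaks as drawn. The ring of the product has five atoms, C6, C8, C2, N5 and N3, with the methyl group on C8 and the methoxymethyl group on C6.

As drawn, from left to right, this step is a 1,5-electrocyclisation of a vinyldiazo compound to a 3H-pyrazole.

What has to be known before any barrier is quoted? First of all, where the structures come from. The saddle point and the minima on both sides were optimised at B3LYP-D3(BJ)/def2-SVP, and each other level here is a single point on those geometries. Two things stay open. What does a change of level do to the barrier of this one saddle point? And what barrier stands at each level? The level is B3LYP-D3(BJ)/def2-SVP in the gas phase, the energies are given in electronic energy and a barrier is counted from the reactant at its lowest located minimum, unless something else is named.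

Begin with the nearest name. Going from B3LYP-D3(BJ)/def2-SVP to B3LYP/def2-SVP//B3LYP-D3(BJ)/def2-SVP, in electronic energy in the gas phase, moves the barrier, counted from the reactant at its lowest located minimum, by 0.2 kcal/mol: the two values count as about the same. What about a second functional on the same basis set? Going from B3LYP-D3(BJ)/def2-SVP to PBE0-D3(BJ)/def2-SVP//B3LYP-D3(BJ)/def2-SVP, in electronic energy in the gas phase, moves the barrier, counted from the reactant at its lowest located minimum, by 0.1 kcal/mol: the two values count as about the same. Two levels remain, one name with two basis sets. What does the first of them do? Going from B3LYP-D3(BJ)/def2-SVP to M06-2X/6-31G(d)//B3LYP-D3(BJ)/def2-SVP, in electronic energy in the gas phase, raises the barrier, counted from the reactant at its lowest located minimum, by 2.3 kcal/mol. And the second? Going from B3LYP-D3(BJ)/def2-SVP to M06-2X/6-311+G(d,p)//B3LYP-D3(BJ)/def2-SVP, in electronic energy in the gas phase, raises the barrier, counted from the reactant at its lowest located minimum, by 2.9 kcal/mol.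

Shifts alone leave the question of height open, so how high is the barrier itself? The saddle point comes out with a 26.0 kcal/mol barrier in electronic energy above the reactant at its lowest located minimum at B3LYP-D3(BJ)/def2-SVP in the gas phase. In the same order of names, next stands a 26.2 kcal/mol barrier in electronic energy above the reactant at its lowest located minimum at B3LYP/def2-SVP//B3LYP-D3(BJ)/def2-SVP in the gas phase. Then comes a 25.9 kcal/mol barrier in electronic energy above the reactant at its lowest located minimum at PBE0-D3(BJ)/def2-SVP//B3LYP-D3(BJ)/def2-SVP in the gas phase. The calculation also has a 28.3 kcal/mol barrier in electronic energy above the reactant at its lowest located minimum at M06-2X/6-31G(d)//B3LYP-D3(BJ)/def2-SVP in the gas phase. The same saddle point then carries a 28.9 kcal/mol barrier in electronic energy above the reactant at its lowest located minimum at M06-2X/6-311+G(d,p)//B3LYP-D3(BJ)/def2-SVP in the gas phase.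

One question is left for a careful reader: where does the product lie relative to its starting point? The step comes with a reaction energy of -7.7 kcal/mol in electronic energy between the reactant and the product, each at its lowest located minimum at B3LYP-D3(BJ)/def2-SVP in the gas phase. Next in the same order stands a reaction energy of -8.0 kcal/mol in electronic energy between the reactant and the product, each at its lowest located minimum at B3LYP/def2-SVP//B3LYP-D3(BJ)/def2-SVP in the gas phase. Then comes a reaction energy of -12.5 kcal/mol in electronic energy between the reactant and the product, each at its lowest located minimum at PBE0-D3(BJ)/def2-SVP//B3LYP-D3(BJ)/def2-SVP in the gas phase. The calculation also has a reaction energy of -13.6 kcal/mol in electronic energy between the reactant and the product, each at its lowest located minimum at M06-2X/6-31G(d)//B3LYP-D3(BJ)/def2-SVP in the gas phase. The same two minima then carry a reaction energy of -11.5 kcal/mol in electronic energy between the reactant and the product, each at its lowest located minimum at M06-2X/6-311+G(d,p)//B3LYP-D3(BJ)/def2-SVP in the gas phase.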